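`COC(=O)[CH2:5][C:7](C)(C)[O:9][C:1](SC)=[S:8]`

A: C5 carries the ester group and H5. Next to it, C7 carries two methyl groups and O9. O9 leads to C1, which bears a methylthio group and the thiocarbonyl sulfur S8. The reaction as drawn is `COC(=O)[CH2:5][C:7](C)(C)[O:9][C:1](SC)=[S:8]>>COC(=O)[CH:5]=[C:7](C)C.CS[C:1](=[O:9])[SH:8]`.

B: Which bonds have to change?

A: H5-S8 forms, H5-C5 breaks and C7-O9 breaks. C5-C7 rises to a double bond, O9-C1 rises to a double bond and C1-S8 drops to a single bond. At the transition state the reacting atoms form a ring of six atoms. As drawn, from left to right, this step is a Chugaev elimination.

B: What would one expect from these structures alone?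

A: The forecaster reasoned that tertiary C7 would bear developing positive character well. It expected H5 to pass readily to S8 because the ester group would make that hydrogen acidic. The forecaster argued that the conjugated trisubstituted alkene would lower the transition state as well. All this should give a barrier below that of an unactivated case. The forecaster judged that the exchange of thiocarbonyl for carbonyl on C1 would be strongly stabilising. It expected the step to be downhill in electronic energy.

B: How high is the climb, then?

A: First the terms: unless something else is named, barriers are counted from the reactant at its lowest located minimum and given in electronic energy, in the gas phase, at ωB97M-V/def2-TZVP//B3LYP-D3(BJ)/def2-SVP. The calculation arrives at a barrier of 34.0 kcal/mol above the reactant at its lowest located minimum, in electronic energy at ωB97M-V/def2-TZVP//B3LYP-D3(BJ)/def2-SVP in the gas phase. The blind forecast of 29.0 kcal/mol for the barrier in electronic energy above the reactant at its lowest located minimum at ωB97M-V/def2-TZVP//B3LYP-D3(BJ)/def2-SVP in the gas phase proved 5.0 kcal/mol too low.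

B: The path also has a minimum at its reactant end. What does a count from there give?

A: That count comes to a barrier of 34.0 kcal/mol above the minimum at the reactant end of the path, in electronic energy at ωB97M-V/def2-TZVP//B3LYP-D3(BJ)/def2-SVP in the gas phase.

B: And with other levels on the same structures?

A: One set of structures, the saddle point and the minima on both sides as optimised at B3LYP-D3(BJ)/def2-SVP, gives a barrier in electronic energy above the reactant at its lowest located minimum in the gas phase of 27.6 kcal/mol at B3LYP-D3(BJ)/def2-SVP, 29.7 kcal/mol at PBE0-D3(BJ)/def2-SVP, 30.5 kcal/mol at ωB97X-D/6-311+G(d,p), 33.2 kcal/mol at ωB97X-D/def2-SVP and 34.0 kcal/mol at ωB97M-V/def2-TZVP.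

B: What are the shifts against the level of the geometries?

A: Take them one at a time. With B3LYP-D3(BJ)/def2-SVP as the reference, PBE0-D3(BJ)/def2-SVP//B3LYP-D3(BJ)/def2-SVP gives a barrier, counted from the reactant at its lowest located minimum, that is 2.1 kcal/mol higher, in electronic energy in the gas phase. Next, with B3LYP-D3(BJ)/def2-SVP as the reference, ωB97X-D/6-311+G(d,p)//B3LYP-D3(BJ)/def2-SVP gives a barrier, counted from the reactant at its lowest located minimum, that is 2.9 kcal/mol higher, in electronic energy in the gas phase. Then, with B3LYP-D3(BJ)/def2-SVP as the reference, ωB97X-D/def2-SVP//B3LYP-D3(BJ)/def2-SVP gives a barrier, counted from the reactant at its lowest located minimum, that is 5.6 kcal/mol higher, in electronic energy in the gas phase.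

B: Where does the step lead?

A: The path ends with a reaction energy that comes to 6.5 kcal/mol between the minima at the two ends of the path, in electronic energy at ωB97M-V/def2-TZVP//B3LYP-D3(BJ)/def2-SVP in the gas phase. Beside it stands a reaction energy that comes to 4.3 kcal/mol between the minima at the two ends of the path, in electronic energy at B3LYP-D3(BJ)/def2-SVP in the gas phase.

B: And the separate molecules?

A: They show a reaction energy that comes to 9.4 kcal/mol between the separate, relaxed molecules of the two sides, in electronic energy at ωB97M-V/def2-TZVP//B3LYP-D3(BJ)/def2-SVP in the gas phase. The blind forecast of -4.0 kcal/mol for the reaction energy in electronic energy between the separate, relaxed molecules of the two sides at ωB97M-V/def2-TZVP//B3LYP-D3(BJ)/def2-SVP in the gas phase proved 13.4 kcal/mol too low.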